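The dipole `CC/[CH:7]=[N+:3](/C)[CH2-:6]` offers two carbon ends around its central nitrogen. C7 carries an ethyl group and one hydrogen, N3 carries a methyl group and the formal positive charge, and C6 is a methylene end with the formal negative charge. The alkene `C[C:4](C(F)(F)F)=[CH2:5]` likewise has two distinct ends: C4 carries a methyl group and a trifluoromethyl group, while C5 is a methylene end. Each molecule thus brings one substituted carbon and one methylene end to the encounter.

The ends can pair in two ways. Drawn as `CC/[CH:7]=[N+:3](/C)[CH2-:6].C[C:4](C(F)(F)F)=[CH2:5]>>CC[C@@H:7]1[N:3](C)[CH2:6][C@@:4](C)(C(F)(F)F)[CH2:5]1`, the reaction forms C7-C5 and C6-C4, and the substituted carbons C7 and C4 stand apart in a ring of five atoms. Drawn as `CC/[CH:7]=[N+:3](/C)[CH2-:6].C[C:4](C(F)(F)F)=[CH2:5]>>CC[C@@H:7]1[N:3](C)[CH2:6][CH2:5][C@:4]1(C)C(F)(F)F`, it forms C7-C4 and C6-C5, and the substituted carbons are bonded to each other in a ring of five atoms. In each case C7-N3 drops to a single bond, and C5-C4 drops to a single bond. Each pairing also has an endo and an exo form. Endo and exo go by the alkene's methyl group here, and not by its trifluoromethyl group. The products `CC[C@H:7]1[CH2:5][C@:4](C)(C(F)(F)F)[CH2:6][N:3]1C` and `CC[C@@H:7]1[CH2:5][C@:4](C)(C(F)(F)F)[CH2:6][N:3]1C`, from the exo substituted carbons apart path and the endo substituted carbons apart path, differ in configuration at C7. The same holds for `CC[C@H]1N(C)CC[C@]1(C)C(F)(F)F` and `CC[C@@H]1N(C)CC[C@]1(C)C(F)(F)F`, from the exo substituted carbons bonded path and the endo substituted carbons bonded path. That makes four paths from one pair of molecules.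

Three questions are open. How far have the new bonds come at each transition state? Do the four barriers separate, or do some lie too close to tell apart? And how is charge placed on C4 and C5 along each path?

For bond progress and atomic charges, charges are IAO charges and bond orders are Wiberg bond orders in the IAO basis, at B3LYP-D3(BJ)/def2-SVP. Start with the two paths that keep the substituted carbons apart. Here C7-C5 stands at 18% of its change in bond order at the transition state of the exo substituted carbons apart path, and C6-C4 stands at 14% of its change in bond order. On the endo counterpart, C7-C5 stands at 18% of its change in bond order at the transition state of the endo substituted carbons apart path, and C6-C4 stands at 16% of its change in bond order. The two paths that bond the substituted carbons to each other make C7-C4 and C6-C5. Of these, C7-C4 stands at 17% of its change in bond order at the transition state of the exo substituted carbons bonded path, and C6-C5 stands at 24% of its change in bond order. On the endo counterpart, C7-C4 stands at 18% of its change in bond order at the transition state of the endo substituted carbons bonded path, and C6-C5 stands at 25% of its change in bond order.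

The energies now come in. For all that follows, unless something else is named, barriers are counted from the separated molecules and given in electronic energy, in the gas phase, at ωB97M-V/def2-TZVP//B3LYP-D3(BJ)/def2-SVP. Set side by side, in rising order of the barrier in electronic energy above the separated molecules at ωB97M-V/def2-TZVP//B3LYP-D3(BJ)/def2-SVP in the gas phase: the exo substituted carbons apart path, -2.2 kcal/mol, and the exo substituted carbons bonded path, -1.5 kcal/mol, and the endo substituted carbons apart path, -1.4 kcal/mol, about the same; the endo substituted carbons bonded path, 0.4 kcal/mol. Between the two exo paths, the exo substituted carbons apart path and the exo substituted carbons bonded path lie too close to name a winner, and the barrier in electronic energy above the separated molecules at ωB97M-V/def2-TZVP//B3LYP-D3(BJ)/def2-SVP in the gas phase of the exo substituted carbons apart path and that of the exo substituted carbons bonded path lie 0.7 kcal/mol apart, which counts as about the same. For the two paths with the substituted carbons apart, the barrier in electronic energy above the separated molecules at ωB97M-V/def2-TZVP//B3LYP-D3(BJ)/def2-SVP in the gas phase of the exo substituted carbons apart path and that of the endo substituted carbons apart path lie 0.8 kcal/mol apart, which counts as about the same. One pairing remains, and here the barrier in electronic energy above the separated molecules at ωB97M-V/def2-TZVP//B3LYP-D3(BJ)/def2-SVP in the gas phase of the exo substituted carbons apart path lies 2.6 kcal/mol below that of the endo substituted carbons bonded path. Across the series the calculation finds a range of 2.6 kcal/mol between the lowest and the highest value of the barrier in electronic energy above the separated molecules at ωB97M-V/def2-TZVP//B3LYP-D3(BJ)/def2-SVP in the gas phase in the series.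

What do the transition states show side by side? In the computed structures, the transition state is early in all four paths. On the two paths with the substituted carbons apart, has one new bond come further than the other? Here at the transition state of the exo substituted carbons apart path, C7-C5 and C6-C4 are about equally far along, and at the transition state of the endo substituted carbons apart path, C7-C5 and C6-C4 are about equally far along.

And the charges on the alkene carbons? The calculation places -0.30 e on C5 at the transition state of the exo substituted carbons apart path and -0.08 e on C4. Beside these stand -0.30 e on C5 at the transition state of the endo substituted carbons apart path and -0.08 e on C4. The paths with the substituted carbons bonded show -0.10 e on C4 at the transition state of the exo substituted carbons bonded path and -0.29 e on C5. Next to them come -0.10 e on C4 at the transition state of the endo substituted carbons bonded path and -0.29 e on C5.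

Now to the products: in rising order of the reaction energy in electronic energy between the separate, relaxed molecules of the two sides at ωB97M-V/def2-TZVP//B3LYP-D3(BJ)/def2-SVP in the gas phase: the exo substituted carbons apart path, -74.9 kcal/mol, and the endo substituted carbons apart path, -74.3 kcal/mol, about the same; the exo substituted carbons bonded path, -71.2 kcal/mol; the endo substituted carbons bonded path, -69.5 kcal/mol.

The geometries come from a level that yields barriers of its own. One is a barrier on the exo substituted carbons apart path of -6.6 kcal/mol in electronic energy above the separated molecules at B3LYP-D3(BJ)/def2-SVP in the gas phase. Another is a barrier on the endo substituted carbons bonded path of -4.6 kcal/mol in electronic energy above the separated molecules at B3LYP-D3(BJ)/def2-SVP in the gas phase. A third is a barrier on the endo substituted carbons apart path of -5.9 kcal/mol in electronic energy above the separated molecules at B3LYP-D3(BJ)/def2-SVP in the gas phase. The fourth is a barrier on the exo substituted carbons bonded path of -6.2 kcal/mol in electronic energy above the separated molecules at B3LYP-D3(BJ)/def2-SVP in the gas phase.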